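Look first at what the forecaster had on the desk: the two structures, the bonds that change, the level and the medium. What it could not see was any number from the calculation, and you are going to begin from the same position. Here is the step as drawn: `C[C:8](=[O:2])/[CH:9]=[C:5](/C1CCC1)[CH3:4]>>C/[C:8]([OH:2])=[CH:9]/[C:5](C1CCC1)=[CH2:4]`

As drawn, from left to right, this step is a [1,5] sigmatropic shift of hydrogen from a methyl group, cis to the carbonyl group, to the oxygen of an enone or enal, giving a dienol.

What can you read off that drawing? C8 carries a methyl group and the carbonyl oxygen O2. C8 is joined to C9, and C9 is doubly bonded to C5. C5 carries the cyclobutyl group and the methyl carbon C4, and C4 holds H4. Walk along the chain from C4 through C5, C9 and C8 to O2: H4 starts at one end of it and finishes at the other. H4-C4 breaks and H4-O2 forms. C4-C5 rises to a double bond and C9-C8 rises to a double bond. C5-C9 drops to a single bond and C8-O2 drops to a single bond.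

What would you make of that with the structures alone? The forecaster reasoned that the hydrogen must be pushed partly out of its carbon-hydrogen bond for oxygen to take it, and that this would give the shift its barrier. It assumed that the cyclobutyl group on C5 and the methyl group on C8 would alter this only slightly. The forecaster mistakenly judged the methyl carbon-hydrogen bond to be strong and unactivated, when in fact the bond is allylic and so activated. It reasoned that breaking that bond and trading a carbonyl for an enol would make the step uphill overall. The forecaster concluded that the transition state should therefore be late, shifted toward the product side. It pictured the carbon-hydrogen bond as considerably stretched at that point. It pictured the oxygen-hydrogen bond as already well formed but still long.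

Now for the calculation. Here the level is ωB97M-V/def2-TZVP//B3LYP-D3(BJ)/def2-SVP in the gas phase, energies are told in electronic energy and a barrier is measured from the minimum at the reactant end of the path, save where something else is named.

How high is the climb? The calculation gives a barrier of 30.7 kcal/mol at ωB97M-V/def2-TZVP//B3LYP-D3(BJ)/def2-SVP in the gas phase, in electronic energy, above the minimum at the reactant end of the path. The blind forecast of 34.0 kcal/mol for the barrier in electronic energy above the minimum at the reactant end of the path at ωB97M-V/def2-TZVP//B3LYP-D3(BJ)/def2-SVP in the gas phase came out 3.3 kcal/mol too high.

And how do reactant and product compare? Next comes a 10.6 kcal/mol reaction energy at ωB97M-V/def2-TZVP//B3LYP-D3(BJ)/def2-SVP in the gas phase, in electronic energy, between the minima at the two ends of the path.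

Now go to the saddle point itself. The optimised structure has a single imaginary frequency of 1745i cm-1. Of the stretching of the two forming and breaking bonds in the imaginary mode, H4-O2 makes up 53%.

Follow H4 as it leaves C4. You begin with an H4-C4 distance of 1.10 Å at the reactant end of the path, and the saddle point has an H4-C4 distance of 1.40 Å at the transition state. The forecast of 1.42 Å for H4-C4 came out 0.02 Å too long, which counts as a hit.

And where is it heading? On the oxygen side, the computed structure has an H4-O2 distance of 1.23 Å. The forecast of 1.28 Å for H4-O2 came out 0.05 Å too long, which counts as a hit. The path ends with an H4-O2 distance of 0.97 Å at the product end of the path.

What about the electrons behind these moving atoms? The bond orders are of Wiberg's kind, in the IAO basis and the charges are IAO charges, at B3LYP-D3(BJ)/def2-SVP. The charges begin with H4 with a charge of 0.16 e at the reactant end of the path, C4 with a charge of -0.39 e and O2 with a charge of -0.43 e. The saddle point then has H4 with a charge of 0.27 e at the transition state, C4 with a charge of -0.47 e and O2 with a charge of -0.44 e.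

How far have the bonds come by now? The two bonds to H4 show an H4-O2 bond order of 0.43 and an H4-C4 bond order of 0.43. Along the chain you find a C4-C5 bond order of 1.36 and a C9-C8 bond order of 1.37. The other two chain bonds stand at a C5-C9 bond order of 1.38 and a C8-O2 bond order of 1.40.

Put those into progress. H4-O2 has made 52% of its change in bond order, and H4-C4 has made 56% of its change in bond order. The two forming and breaking bonds have made 54% of their change in bond order on average. For this pair the calculation reports a synchronicity of 0.96 at the transition state. At the transition state, H4-C4 and H4-O2 are about equally far along. Along the path the bonds change in one stage.

What, then, is the look of the saddle point? The blind forecast that the transition state would be late does not hold: the transition state is central.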